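`C/[CH:3]=[N:2]/N.C[C:9](N)=[O:5]`

What does the hydrazone of acetaldehyde do with acetamide in this step, and how far is its barrier corrected?

The bonds change in a ring of four atoms at the saddle point: C3, N2, C9 and O5. The step is drawn as `C/[CH:3]=[N:2]/N.C[C:9](N)=[O:5]>>C[C:9]1(N)[O:5][CH:3](C)[N:2]1N`. The class of this step gathers steps that start from two molecules, drawn from a public data set and recomputed at one level, in each of which, as here, a carbon-nitrogen bond forms, a carbon-oxygen bond forms, a carbon-nitrogen double bond becomes a single bond and a carbon-oxygen double bond becomes a single bond. For the class it counts which bonds change and which of them share an atom, nothing else in the molecules; no member has more than 9 non-hydrogen atoms.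

Start with the two molecules. The hydrazone is `C/[CH:3]=[N:2]/N`: C3 carries a methyl group and a hydrogen and is double-bonded to N2, and N2 carries an amino group. The amide is `C[C:9](N)=[O:5]`: C9 carries a methyl group and an amino group and is double-bonded to O5. The new bonds join the molecules crosswise. C9-N2 forms between the hydrazone nitrogen and the amide carbon, and O5-C3 forms between the amide oxygen and the hydrazone carbon. In the same step C9-O5 drops to a single bond and C3-N2 drops to a single bond. The product, `C[CH:3]1[O:5][C:9](C)(N)[N:2]1N`, is a four-membered ring of C9, O5, C3 and N2. In it C9 bears oxygen, nitrogen, a methyl group and an amino group, C3 bears oxygen, nitrogen, a methyl group and a hydrogen, and N2 bears two ring carbons and its amino group.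

The two barriers told here count from the separated molecules; in this class two molecules meet at the saddle point; all at B3LYP-D3(BJ)/def2-SVP in the gas phase, the geometries and harmonic frequencies too. The zero-point energy is the vibrational energy left at absolute zero; the saddle point's share less the starting point's is added to the electronic barrier. For this step the calculation gives 49.6 kcal/mol in electronic energy and 50.9 kcal/mol with zero-point energy: its correction is +1.3 kcal/mol. 46 steps of the class are counted: their median correction is +1.6 kcal/mol, and four of five run from +0.9 kcal/mol to +2.3 kcal/mol; this step's correction lies inside that range. A margin of 0.7 kcal/mol around the electronic barrier plus 1.6 kcal/mol took in at least four in five of these steps: keep it for a further step. 49.6 kcal/mol plus 1.6 kcal/mol makes 51.2 kcal/mol; computed: 50.9 kcal/mol; the gap, 0.3 kcal/mol, lies inside the margin.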